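`C=C[N:7]=[N+:5]=[N-:1].CC(=O)OCC[C:2]#[CH:9]>>C=C[n:7]1[n:5][n:1][cH:9][c:2]1CCOC(C)=O`

`C=C[N:7]=[N+:5]=[N-:1].COC(=O)CC[C:2]#[CH:9]>>C=C[n:7]1[n:5][n:1][cH:9][c:2]1CCC(=O)OC`

Read from left to right, both reactions drawn here are of one class: each is a 1,3-dipolar cycloaddition of an azide to an alkyne.

The single change between the two structures lies in the alkyne: the acetoxymethyl member carries an acetoxymethyl group where the (methoxycarbonyl)methyl member carries a (methoxycarbonyl)methyl group. The two alkynes are isomers, and each is an ester. In the acetoxymethyl member the side chain ends in an oxygen atom that bears an acetyl group; in the (methoxycarbonyl)methyl member it ends in a carbonyl carbon that bears a methoxy group. The other molecule is the same in both reactions: vinyl azide, a chain of three nitrogen atoms with the vinyl group on N7, N5 in the middle and N1 at the free end. Each alkyne is terminal: C9 bears a hydrogen atom and C2 bears the side chain. In both reactions two bonds form, N7-C2 and N1-C9, and no bond breaks. C2 holds a methylene carbon, and the changed group stands on that methylene, one carbon away from the reacting atom. Each product is a triazole, a five-membered ring of three nitrogen atoms and two carbon atoms. In the ring, N7 keeps the vinyl group, C2 keeps the side chain and C9 keeps its hydrogen atom.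

Both members' barriers are counted from the separated molecules; all barriers here are electronic energies in the gas phase; the geometries come from B3LYP-D3(BJ)/def2-SVP for both levels; gaps of 1.0 kcal/mol or less are left uncalled.

The acetoxymethyl member's barrier stands at 17.3 kcal/mol and the (methoxycarbonyl)methyl member's at 19.3 kcal/mol at B3LYP/def2-SVP; between the two lies a gap of 2.0 kcal/mol, the acetoxymethyl member being the lower.

At B3LYP-D3(BJ)/def2-SVP the calculation gives 10.7 kcal/mol for the acetoxymethyl member and 12.6 kcal/mol for the (methoxycarbonyl)methyl member; the gap is 1.9 kcal/mol, and the lower barrier is the acetoxymethyl member's.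

With the change of level the acetoxymethyl member's barrier moves by -6.6 kcal/mol and the (methoxycarbonyl)methyl member's by -6.7 kcal/mol; the (methoxycarbonyl)methyl member's barrier less the acetoxymethyl member's makes a gap of +2.0 kcal/mol before the change and of +1.9 kcal/mol after, a move of 0.1 kcal/mol.

Over 420 counted pairs, made of 327 reactions of this class, the median size of a barrier's move is 6.4 kcal/mol, that of a gap's move 0.6 kcal/mol; 1.4 kcal/mol or less is the move of eight gaps in ten; counted over the 213 pairs whose gap is called at B3LYP/def2-SVP: the same order at B3LYP-D3(BJ)/def2-SVP in 163, the other order in 7, too close to call in 43; this pair is one of those counted.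

If a further pair of this class is in question, the gap at B3LYP/def2-SVP carries over to B3LYP-D3(BJ)/def2-SVP as it is, within 1.4 kcal/mol in eight cases of ten; a single barrier is another matter: its median move, 6.4 kcal/mol, is at least twice the gap's, 0.6 kcal/mol; the 1.4 kcal/mol comes from the spread of the gaps' moves and says nothing of the error of either level.

The gap of this pair moves by 0.1 kcal/mol, which lies within the 1.4 kcal/mol that covers eight cases of ten; the order of the two holds, with the acetoxymethyl member the lower at B3LYP/def2-SVP as at B3LYP-D3(BJ)/def2-SVP.

How often such an estimate holds was counted on some computed cases of the class; for further cases it may hold less often.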